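`c1ccc([C:4]2=[N:5][C@@H:2](C3CC3)[CH2:7]2)cc1`

How far does C7-C2 stretch at the moment the ring gives way? Here is the step as drawn: `c1ccc([C:4]2=[N:5][C@@H:2](C3CC3)[CH2:7]2)cc1>>c1ccc([C:4](/[N:5]=[CH:2]/C2CC2)=[CH2:7])cc1`

Start with the left side, which holds a four-membered ring. Its atoms are C4, N5, C2 and C7. C4 carries the phenyl group and a double bond to N5. C2 carries the cyclopropyl group and one hydrogen, and it is a stereocentre. C7 is a plain ring methylene, joined to C4 and C2. On the right the ring is gone, and an open chain stands in its place, with a methylene end on C4 and the cyclopropyl group on C2, which is no longer a stereocentre.

The step drawn here, read from left to right, is a four-electron ring opening of a 1-azetine.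

One bond breaks, C7-C2. C7-C4 rises to a double bond, N5-C2 rises to a double bond and C4-N5 drops to a single bond. No new bond appears between atoms that were apart. Do these changes run in one sweep, or does the path stop at an intermediate on the way? Along the path the bonds change in one stage.

Now back to the opening question. The optimised ring starts with C7-C2 at 1.56 Å at the reactant end of the path, and the saddle point has C7-C2 at 2.10 Å at the transition state. How far has each bond come at that point? The charges are IAO charges and the bond orders are of Wiberg's kind, in the IAO basis, at B3LYP-D3(BJ)/def2-SVP. C7-C2 stands at 45% of its change in bond order at the transition state, with a C7-C2 bond order of 0.57. Around the rest of the ring, the saddle point shows a C7-C4 bond order of 1.29, an N5-C2 bond order of 1.30 and a C4-N5 bond order of 1.51. Where does that put it between the two ends? The saddle point is central.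

What happens to the charge on the two carbons as they part? The path runs from C7 with a charge of -0.30 e at the reactant end of the path to C7 with a charge of -0.37 e at the transition state. On the other carbon it runs from C2 with a charge of 0.03 e at the reactant end of the path to C2 with a charge of 0.06 e at the transition state.

How high is the climb? Unless something else is named, an energy here is a free energy (harmonic, 1 M) at ωB97M-V/def2-TZVP on geometries from B3LYP-D3(BJ)/def2-SVP in the gas phase, and a barrier is counted from the reactant at its lowest located minimum. For this ring opening, the climb comes out as a 31.3 kcal/mol barrier in free energy (harmonic, 1 M) above the reactant at its lowest located minimum at ωB97M-V/def2-TZVP//B3LYP-D3(BJ)/def2-SVP in the gas phase.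

Anyone planning this reaction asks next about the choice of solvent. Going from the gas phase to the SMD (solvation model based on density) continuum model of acetonitrile at B3LYP-D3(BJ)/def2-SVP, in electronic energy, moves the barrier, counted from the reactant at its lowest located minimum, by 0.8 kcal/mol, which counts as about the same. For the other solvent on hand, going from the gas phase to the SMD (solvation model based on density) continuum model of toluene at B3LYP-D3(BJ)/def2-SVP, in electronic energy, moves the barrier, counted from the reactant at its lowest located minimum, by 0.6 kcal/mol, which counts as about the same.

Where does the step end? The open chain closes the step with a -3.6 kcal/mol reaction energy in free energy (harmonic, 1 M) between the separate, relaxed molecules of the two sides at ωB97M-V/def2-TZVP//B3LYP-D3(BJ)/def2-SVP in the gas phase.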